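The path starts at its reactant end, where every bond is still as drawn on the left of this reaction: `CN(C)C(=O)[C:4]1=[CH:9][CH:2]=[CH:3][C@H:5]1[SiH:1](C)C>>CN(C)C(=O)[C@:4]1([SiH:1](C)C)[CH:9]=[CH:2][CH:3]=[CH:5]1`. As drawn, from left to right, this step is a [1,5]-sigmatropic shift of a silyl group around a cyclopentadiene ring.

The reactant is built on a five-membered carbon ring. Reading round it from the amide end gives C4, C9, C2, C3 and C5, with C5 closing back onto C4. C4 and C9 share one double bond of the ring, and C2 and C3 share the other. C5 is the one saturated ring carbon: it carries a single hydrogen and the dimethylsilyl group, whose silicon atom Si1 holds two methyl groups and a hydrogen of its own. C4, the ring neighbour of C5, carries the dimethylamide group, attached through its carbonyl carbon. C9, C2 and C3 each carry one hydrogen. So the silyl group and the amide group start out on neighbouring ring carbons.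

Now the changes. Si1 has to leave C5 and end up on C4, the carbon that holds the amide group. Si1-C5 breaks. Si1-C4 forms. That is the one bond lost and the one bond made; the other four changes lie inside the ring. C5-C3 rises to a double bond and C9-C2 rises to a double bond, while C4-C9 drops to a single bond and C2-C3 drops to a single bond.

The product is again a five-membered carbon ring with two double bonds, now between C9 and C2 and between C3 and C5. C4 has become the saturated ring carbon. It bears both the amide group and the dimethylsilyl group, and it carries no hydrogen. C5 keeps its hydrogen and is now a doubly bonded ring carbon joined to C3. Si1 keeps its two methyl groups and its hydrogen at both ends of the path. The amide group stays bonded to C4 throughout, and the hydrogens on C9, C2, C3 and C5 stay on their carbons.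

How far a bond has come means the share that it has made of its change in Wiberg bond order between the path's two ends; energies are electronic, at B3LYP-D3(BJ)/def2-SVP, in the gas phase, counted from the minimum at the reactant end of the path. The step has a barrier of 16.1 kcal/mol and a reaction energy of +3.6 kcal/mol. At the saddle point Si1-C4 measures 2.25 Å (bond order 0.34) and Si1-C5 measures 2.22 Å (bond order 0.38). 50%: so far, on the mean, the two forming and breaking bonds have come at the saddle point; over 152 steps of the class, computed alike, the median is 51%, and the middle eight tenths run from 49% to 54%: this step lies at the lower edge of that span, within a point of its end. Of these steps the half with a reaction energy of +1.4 kcal/mol or under has its saddle points at a median of 50%, the other half at 52%: in this class the bonds have come less far at the saddle points of the steps with the lower reaction energies; this step is of the half with the higher reaction energies. Three classes, computed alike and ordered by their median reaction energies, each with that median and, behind it, the median of how far the bonds have come at its saddle points: a 1,3-dipolar cycloaddition of an azimine to an alkyne, 158 steps: -51.5 kcal/mol, 30%; a transfer of two hydrogens from an amine borane to a carbonyl group, 97 steps: -15.3 kcal/mol, 38%; this step's class, 152 steps: +1.4 kcal/mol, 51%. Eight of ten or more of the steps of this step's class keep within 3 points of its median; allow for as much on a next step of the class; less far the lower that next step's reaction energy.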